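Notes to self on the cyano shift that ends in an epoxide. Start is `[H]/N=[C:2]([C:4]#N)/[N:1]=[C:6](/C)[CH:7]=[O:8]`, end is `C[C:6]1([N:1]=[C:2]=N)[O:8][CH:7]1[C:4]#N`.

On seeing the structures, the forecaster thought of the cyano group as something like a cyanide passed from one carbon to another. It reasoned that the nitrogen lone pairs next to C2 should ease the departure of the cyano group. The forecaster pictured C7 as the natural place for the migrating carbon to land. It argued that the oxygen would then be pushed onto C6 as C7 pyramidalises. The forecaster judged the migration to be a long-range one that would have to be coupled to closing a three-membered ring, so it expected a highly reorganised transition state and a barrier above that of ordinary pericyclic shifts. For C2-C4 it expected a stretched bond with the cyano carbon roughly midway between its two partners. For C6-O8 it expected a partly made bond, and it reasoned that ring closure would trail the cyanide departure only slightly. The forecaster concluded that the geometry would lie between the two ends, a central transition state.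

What the drawings alone say, so I can find my way later. C4 is the cyano carbon and sits on C2 at the start. C2-C4 breaks and C7-C4 forms, which moves the cyano group onto the former aldehyde carbon. C6-O8 forms, and that closes the three-membered ring of C6, C7 and O8 in the product. C7-O8 drops to a single bond and C6-N1 drops to a single bond. C2-N1 rises to a double bond, which leaves C2 doubly bonded to both of its nitrogens. The methyl group stays on C6 throughout. At the saddle point the reacting atoms form a ring of six atoms.

Now the geometry. The reactant minimum has a C2-C4 distance of 1.46 Å at the reactant end of the path. The optimised saddle point has a C2-C4 distance of 2.09 Å at the transition state. On this length, the forecast of 2.05 Å for C2-C4 came out 0.04 Å too short, which counts as a hit. The new carbon-carbon contact comes next, with a C7-C4 distance of 1.71 Å on its way to a C7-C4 distance of 1.45 Å at the product end of the path. At the saddle point the cyano carbon thus lies further towards C7 than the roughly midway position that was forecast. Ring closure is the remaining question: the structure shows a C6-O8 distance of 2.23 Å at the transition state, against a C6-O8 distance of 1.42 Å at the product end of the path. The blind forecast of 2.05 Å for C6-O8 at the transition state came out 0.18 Å too short.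

How far has each bond come? A convention before that: bond orders are Wiberg bond orders in the IAO basis and charges are IAO charges, at B3LYP-D3(BJ)/def2-SVP. In the calculation C2-C4 has made 72% of its change in bond order at the transition state, and C7-C4 has made 64% of its change in bond order. For the epoxide bond, C6-O8 has made 13% of its change in bond order. Ring closure therefore trails the cyanide departure by more than the slight lag that the forecaster expected. Side by side, the bond order of C6-O8 at the transition state, 0.17, is smaller than that of C7-C4, 0.67. As for the sequence, along the path C7-C4 changes before C6-O8, and along the path C6-O8 lags behind C2-C4. The path has a single stage. The oxygen is worth a look while the ring is still open: it goes from O8 with a charge of -0.32 e at the reactant end of the path to O8 with a charge of -0.51 e at the transition state. The migrating carbon goes from C4 with a charge of 0.10 e at the reactant end of the path to C4 with a charge of -0.04 e at the transition state. The bonds that only change order stand at a C2-N1 bond order of 1.41, a C6-N1 bond order of 1.60 and a C7-O8 bond order of 1.39. Then the overall measure: on average the three forming and breaking bonds stand at 50% of their change in bond order. Regarding the place of the saddle point on the path, the blind forecast that the transition state would be central holds: the transition state is central.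

Energies come at the end of these notes. Convention: energies are given in electronic energy at M06-2X/def2-TZVP//B3LYP-D3(BJ)/def2-SVP in the gas phase, unless something else is named, and a barrier is counted from the minimum at the reactant end of the path. The two minima are separated by a reaction energy of 1.1 kcal/mol in electronic energy between the minima at the two ends of the path at M06-2X/def2-TZVP//B3LYP-D3(BJ)/def2-SVP in the gas phase. The climb to the saddle point is a barrier in electronic energy above the minimum at the reactant end of the path at M06-2X/def2-TZVP//B3LYP-D3(BJ)/def2-SVP in the gas phase that comes to 54.6 kcal/mol. For the height of that climb, the blind forecast of 38.0 kcal/mol for the barrier in electronic energy above the minimum at the reactant end of the path at M06-2X/def2-TZVP//B3LYP-D3(BJ)/def2-SVP in the gas phase came out 16.6 kcal/mol too low.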